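The bonds to be made and broken stand in the drawing `CC(C)C[C:2]#[CH:9].C[BH:7]C>>CC(C)C[C:2](=[CH2:9])[B:7](C)C`: C2-B7 and C9-H7 form, and B7-H7 breaks. In the reactant `C[BH:7]C`, the boron atom B7 carries two methyl groups and one hydrogen, H7. In the alkyne `[CH:9]#[C:2]CC(C)C`, C9 is the terminal carbon and C2 is the inner carbon, which bears the branched alkyl chain. Boron goes to C2 and H7 goes to C9, and the triple bond C2-C9 becomes the double bond of `[CH2:9]=[C:2](CC(C)C)[B:7](C)C`, where C2 carries the boron atom with its two methyl groups.

The step drawn here, read from left to right, is a hydroboration of an alkyne by a free monomeric borane, boron and hydrogen adding to one side over four centres.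

Two questions are open. How high does this saddle point stand above the complex of the two partners? And how far does that number travel when the kind of energy or the level of theory changes?

Energies are given in electronic energy at ωB97M-V/def2-TZVP//B3LYP-D3(BJ)/def2-SVP in the gas phase and a barrier is counted from the complex of the two partners, unless something else is named. For the step at hand, the calculation gives a barrier that comes to 6.7 kcal/mol above the complex of the two partners, in electronic energy at ωB97M-V/def2-TZVP//B3LYP-D3(BJ)/def2-SVP in the gas phase.

The kinds of energy can now be taken one after another, all for the same saddle point and the same two partners. With zero-point energy in the count, the step has a barrier that comes to 7.4 kcal/mol above the complex of the two partners, in electronic energy with zero-point energy at ωB97M-V/def2-TZVP//B3LYP-D3(BJ)/def2-SVP in the gas phase.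

The next quantity is the heat taken up at constant pressure in passing from the starting minimum to the saddle point. That heat is the enthalpy of activation, and the step has a barrier that comes to 6.3 kcal/mol above the complex of the two partners, in enthalpy at ωB97M-V/def2-TZVP//B3LYP-D3(BJ)/def2-SVP in the gas phase.

Free energy comes next, to begin with every low mode treated as harmonic, and the step has a barrier that comes to 9.1 kcal/mol above the complex of the two partners, in free energy (harmonic, 1 atm) at ωB97M-V/def2-TZVP//B3LYP-D3(BJ)/def2-SVP in the gas phase. The low modes then receive the treatment after Grimme, and the step shows a barrier that comes to 8.7 kcal/mol above the complex of the two partners, in free energy (low modes after Grimme, 1 atm) at ωB97M-V/def2-TZVP//B3LYP-D3(BJ)/def2-SVP in the gas phase.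

What does the standard state do to these two values? The harmonic treatment gives a barrier that comes to 9.1 kcal/mol above the complex of the two partners, in free energy (harmonic, 1 M) at ωB97M-V/def2-TZVP//B3LYP-D3(BJ)/def2-SVP in the gas phase. The treatment of the low modes gives a barrier that comes to 8.7 kcal/mol above the complex of the two partners, in free energy (low modes after Grimme, 1 M) at ωB97M-V/def2-TZVP//B3LYP-D3(BJ)/def2-SVP in the gas phase.

The kind of energy now returns to bare electronic energy, and the electronic method is what changes. On the geometries optimised at B3LYP-D3(BJ)/def2-SVP, the saddle point's and those of the minima on both sides, the barrier in electronic energy above the complex of the two partners in the gas phase comes to 6.0 kcal/mol at B3LYP-D3(BJ)/def2-SVP, 7.9 kcal/mol at B3LYP/6-31G(d), 6.0 kcal/mol at M06-2X/6-31G(d), 2.1 kcal/mol at PBE0-D3(BJ)/def2-TZVP and 6.7 kcal/mol at ωB97M-V/def2-TZVP.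

The shifts against the level of the geometries can be taken one at a time. In the first comparison, from B3LYP-D3(BJ)/def2-SVP to B3LYP/6-31G(d)//B3LYP-D3(BJ)/def2-SVP the barrier, counted from the complex of the two partners, rises by 1.9 kcal/mol; both barriers are in electronic energy in the gas phase. In the second, from B3LYP-D3(BJ)/def2-SVP to M06-2X/6-31G(d)//B3LYP-D3(BJ)/def2-SVP the barrier, counted from the complex of the two partners, moves by 0.0 kcal/mol: the two values count as about the same; both barriers are in electronic energy in the gas phase. In the third, from B3LYP-D3(BJ)/def2-SVP to PBE0-D3(BJ)/def2-TZVP//B3LYP-D3(BJ)/def2-SVP the barrier, counted from the complex of the two partners, falls by 3.9 kcal/mol; both barriers are in electronic energy in the gas phase.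

The step ends with a reaction energy of -41.3 kcal/mol between the minima at the two ends of the path, in electronic energy at ωB97M-V/def2-TZVP//B3LYP-D3(BJ)/def2-SVP in the gas phase. The path also shows a reaction energy of -43.7 kcal/mol between the minima at the two ends of the path, in electronic energy at B3LYP-D3(BJ)/def2-SVP in the gas phase.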